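`CC[C:8]1=[C:6](F)[C:7](=[O:9])[C:5](=[O:2])[O:3]1>>CC[C:8]([C:6](F)=[C:7]=[O:9])=[O:3].[C-:5]#[O+:2]`

`Fc1ccc([C:8]2=[C:6](F)[C:7](=[O:9])[C:5](=[O:2])[O:3]2)cc1>>[O+:2]#[C-:5].Fc1ccc([C:8](=[O:3])[C:6](F)=[C:7]=[O:9])cc1`

One class holds both reactions shown: taken from left to right as drawn, either one is a loss of carbon monoxide from a furan-2,3-dione to an alpha-oxoketene.

Both the ethyl member and the 4-fluorophenyl member have one molecule on the left-hand side, a five-membered ring with two neighbouring carbonyl groups and a fluorine on the ring, and two molecules on the right-hand side. Around the ring run O3, C5, C7, C6 and C8, with O2 on C5, O9 on C7 and the ring fluorine on C6. On the right stand carbon monoxide, made of C5 and O2, and an open chain in which C8 carries O3 as a ketone and C6, with its fluorine, links C8 to the ketene end, C7 and O9. Two bonds are gone in each member: O3-C5 breaks and C5-C7 breaks, and that opens the ring and releases C5 with O2. O3-C8 rises to a double bond, C7-C6 rises to a double bond, and C5-O2 rises to a triple bond. C6-C8 drops to a single bond. The one group that is changed sits on C8: an ethyl group in the ethyl member, a 4-fluorophenyl group in the 4-fluorophenyl member. On the left-hand side it stands on a ring atom whose bonds to O3 and C6 both change. On the right-hand side it stands on the same atom, now the ketone carbon. C5, the atom at which both broken bonds meet, is further off. The fluorine of the 4-fluorophenyl group stands further off still, on the benzene ring opposite the link to C8.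

Both reaction energies are defined alike: the difference between the separate, relaxed molecules of the two sides, with the left-hand side subtracted; the reaction energies compared are electronic ones, for the gas phase; at neither level is a structure relaxed again: reactants and products stand as optimised at B3LYP-D3(BJ)/def2-SVP; reaction energies are ranked with their signs, the more negative being the lower, and not ranked at 1.0 kcal/mol or less apart.

Taken at M06-2X/def2-TZVP, the reaction energy is 21.7 kcal/mol in the ethyl member's case and 24.8 kcal/mol in the 4-fluorophenyl member's: a difference of 3.1 kcal/mol, and the ethyl member lies lower.

The reaction energies at ωB97M-V/def2-TZVP are 21.1 kcal/mol (the ethyl member) and 23.2 kcal/mol (the 4-fluorophenyl member), so that the ethyl member lies 2.1 kcal/mol lower.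

Run the 4-fluorophenyl member's reaction forwards and the ethyl member's backwards, on paper: the energy of that exchange is the 4-fluorophenyl member's reaction energy less the ethyl member's.

On going from M06-2X/def2-TZVP to ωB97M-V/def2-TZVP the reaction energy of the ethyl member shifts by -0.6 kcal/mol, the one of the 4-fluorophenyl member by -1.6 kcal/mol: the difference goes from +3.1 kcal/mol to +2.1 kcal/mol, a change of 1.0 kcal/mol.

Within the class (345 counted pairs from 238 reactions), the median sizes are 0.6 kcal/mol for the shift of a reaction energy and 0.2 kcal/mol for the change of a difference; in eight pairs out of ten the change stays at 0.7 kcal/mol or less; a lower member can be named at M06-2X/def2-TZVP in 197 pairs: at ωB97M-V/def2-TZVP the same member is lower in 184, the other in none, and the call is too close in 13; that count includes this pair.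

For one more pair from the class, the difference at M06-2X/def2-TZVP serves as the estimate at ωB97M-V/def2-TZVP, to within 0.7 kcal/mol eight times out of ten; the ranking is kept in 184 of 197 ranked pairs; the 0.2 kcal/mol of a difference compares with 0.6 kcal/mol for a reaction energy on its own: at least double; the 0.7 kcal/mol reflects how the differences scatter, not how accurate either level is.

This pair's own difference changes by 1.0 kcal/mol between the two settings, outside the rule's 0.7 kcal/mol; the ranking is the same both times: the ethyl member lies lower at M06-2X/def2-TZVP and at ωB97M-V/def2-TZVP.

How often such an estimate holds was counted on some computed cases of the class; for further cases it may hold less often.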